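Take the four bonds that change in `F[C:7]1=[CH:2][CH2:6][CH2:1][CH:13]=[CH:11]1.Cl[C:5]#[CH:9]>>F[c:7]1[cH:2][cH:6][cH:1][cH:13][cH:11]1.Cl[CH:5]=[CH2:9]`. H6-C6 and C1-H1 break, while H6-C9 and H1-C5 form. The two departing hydrogens are carried by the bonded ring carbons C6 and C1, and they land on the two carbons of the triple bond, C9 and C5. The step drawn here, read from left to right, is a transfer of two hydrogens from a cyclohexadiene to an alkyne, drawn as one step. You start with a six-membered ring bearing fluorine beside a chlorinated alkyne, and you end with `Fc1ccccc1` and `C=CCl`.

So how high is the pass between the two sides? What kind of energy are you quoting when you name that height, and from which starting point do you count it? Those are the questions for today.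

Let us settle the convention: energies are given in electronic energy at ωB97M-V/def2-TZVP//B3LYP-D3(BJ)/def2-SVP in the gas phase and a barrier is counted from the separated molecules, unless something else is named. On that footing, the step has a 32.8 kcal/mol barrier at ωB97M-V/def2-TZVP//B3LYP-D3(BJ)/def2-SVP in the gas phase, in electronic energy, above the separated molecules.

What happens when you leave the bare electronic energy? The first correction is the zero-point energy, and the step then shows a 30.0 kcal/mol barrier at ωB97M-V/def2-TZVP//B3LYP-D3(BJ)/def2-SVP in the gas phase, in electronic energy with zero-point energy, above the separated molecules. The enthalpy of activation is the enthalpy difference between the transition state and the starting point, with zero-point and thermal energy included alongside the electronic energy. For this step you find a 29.4 kcal/mol barrier at ωB97M-V/def2-TZVP//B3LYP-D3(BJ)/def2-SVP in the gas phase, in enthalpy, above the separated molecules. Now free energy, where the calculation has a 40.5 kcal/mol barrier at ωB97M-V/def2-TZVP//B3LYP-D3(BJ)/def2-SVP in the gas phase, in free energy (harmonic, 1 atm), above the separated molecules. And the low modes? Treat them after Grimme and you read a 41.1 kcal/mol barrier at ωB97M-V/def2-TZVP//B3LYP-D3(BJ)/def2-SVP in the gas phase, in free energy (low modes after Grimme, 1 atm), above the separated molecules. Switch the standard state, and the harmonic treatment gives a 38.6 kcal/mol barrier at ωB97M-V/def2-TZVP//B3LYP-D3(BJ)/def2-SVP in the gas phase, in free energy (harmonic, 1 M), above the separated molecules. The treatment after Grimme, on that same standard state, gives a 39.2 kcal/mol barrier at ωB97M-V/def2-TZVP//B3LYP-D3(BJ)/def2-SVP in the gas phase, in free energy (low modes after Grimme, 1 M), above the separated molecules.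

Now, from where do you count? So far every number has started from the separated molecules. The two partners also form a complex, a minimum at the reactant end of the path. Start there and the calculation has a 35.7 kcal/mol barrier at ωB97M-V/def2-TZVP//B3LYP-D3(BJ)/def2-SVP in the gas phase, in electronic energy, above the complex of the two partners. The same complex carries a 33.7 kcal/mol barrier at ωB97M-V/def2-TZVP//B3LYP-D3(BJ)/def2-SVP in the gas phase, in free energy (low modes after Grimme, 1 atm), above the complex of the two partners. Counted from the complex of the two partners the barrier in electronic energy at B3LYP-D3(BJ)/def2-SVP in the gas phase is 4.8 kcal/mol higher than counted from the separated molecules. Keep basis-set superposition in mind: with a double-zeta basis, partners that sit close use each other's basis functions, so the complex and the saddle point both come out a few kcal/mol too low relative to the separated molecules.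

Where does the step lead? The step shows a -61.6 kcal/mol reaction energy at B3LYP-D3(BJ)/def2-SVP in the gas phase, in electronic energy, between the minima at the two ends of the path. The calculation also has a -58.1 kcal/mol reaction energy at ωB97M-V/def2-TZVP//B3LYP-D3(BJ)/def2-SVP in the gas phase, in electronic energy, between the minima at the two ends of the path.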